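Put yourself in the forecaster's seat, with nothing in front of you but the drawn molecules. The forecaster thought at once of a group transfer in which one molecule would use both of its carbon ends in the same event. Before you follow that thought, fix the names: partner A is `[CH2-:6]/[NH+:3]=[CH:4]\CO`, which bears N3, C4 and C6, and partner B is `C=[CH:8]N`, which bears H8 and C8. The whole step, with its labels, is `OC/[CH:4]=[NH+:3]\[CH2-:6].C=[CH:8]N>>C=[C:8](N)[CH2:6][NH:3][CH2:4]CO`.

What can you read off the drawing? In partner A the nitrogen N3 carries a formal positive charge and sits between two carbons. C6 is a methylene end with a formal negative charge, and C4 bears the hydroxymethyl group. In partner B the carbon C8 holds the amino group, one hydrogen H8 and a double bond to a terminal methylene. C6-C8 forms, C4-H8 forms, and C8-H8 breaks. The double bond of partner B is still drawn in the product `C=C(N)CNCCO`.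

How did the reasoning go on from there? The forecaster reasoned that the hydrogen to be moved is vinylic and that its bond to carbon should be hard to break. It reasoned that the double bond of the vinylamine would be kept and not shifted, so it expected a harder event than an ordinary ene reaction. The forecaster thought the amino group on C8 would help a little, and it thought the negatively charged C6 should be a good partner for the new carbon-carbon bond. The forecaster judged the hydroxymethyl group to be a spectator. From all this the forecaster expected a barrier above the usual pericyclic range.

And the geometry? The forecaster assumed that ene-type saddle points would have the hydrogen transfer somewhat advanced relative to the carbon-carbon bond. The forming bond from C4 to H8 was expected to be stretched beyond its final length, while the forecaster pictured the bond from C6 to C8 as still long. The forecaster reasoned that the forming bonds would be roughly midway and the breaking bond only partly stretched, so it expected a central transition state.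

Now you may turn to the calculation, beginning with the geometry. In the optimised saddle point the reacting atoms form a ring of five atoms, and the path runs in one stage. Where does the carbon-carbon contact stand? The new bond appears as C6-C8 at 2.08 Å at the transition state, on its way to C6-C8 at 1.52 Å at the product end of the path. The blind forecast of 2.15 Å for C6-C8 at the transition state came out 0.07 Å too long, which counts as a hit.

What about the hydrogen? You find C8-H8 at 1.26 Å, against C8-H8 at 1.10 Å at the reactant end of the path. On the receiving side the saddle point has C4-H8 at 1.63 Å at the transition state, and the finished bond is C4-H8 at 1.11 Å at the product end of the path. For this second distance, the blind forecast of 1.38 Å for C4-H8 at the transition state came out 0.25 Å too short. Note also that along the path C8-H8 and C4-H8 change together.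

How high is the climb? A convention comes before any energy: the level is ωB97M-V/def2-TZVP//B3LYP-D3(BJ)/def2-SVP in the gas phase and the energies are given in electronic energy, unless something else is named; a barrier is counted from the separated molecules. At the level of the geometry the result is a 23.3 kcal/mol barrier in electronic energy above the separated molecules at B3LYP-D3(BJ)/def2-SVP in the gas phase. What is that number made of? The 27.2 kcal/mol of electronic energy to distort partner A, the 19.3 kcal/mol of electronic energy to distort partner B and the electronic interaction energy of -23.2 kcal/mol between them add up to the barrier of 23.3 kcal/mol in electronic energy above the separated molecules at B3LYP-D3(BJ)/def2-SVP in the gas phase. The refined energy yields a 26.7 kcal/mol barrier in electronic energy above the separated molecules at ωB97M-V/def2-TZVP//B3LYP-D3(BJ)/def2-SVP in the gas phase. On the height, then, the blind forecast of 30.0 kcal/mol for the barrier in electronic energy above the separated molecules at ωB97M-V/def2-TZVP//B3LYP-D3(BJ)/def2-SVP in the gas phase came out 3.3 kcal/mol too high.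

One question is left: how far along the path does the saddle point lie? For that you need bond orders, and the bond orders are of Wiberg's kind, in the IAO basis and the charges are IAO charges, at B3LYP-D3(BJ)/def2-SVP. For the carbon-carbon bond, C6-C8 has covered 45% of the way to its product bond order at the transition state. For the two bonds to hydrogen, C4-H8 has covered 33% of the way to its product bond order, and C8-H8 has covered 33% of the way to its product bond order. By these bond orders, the forecaster's guess that the hydrogen transfer would be ahead of the carbon-carbon bond does not hold. Over the set, the three forming and breaking bonds have made 37% of their change in bond order on average. As to the position of the saddle point, the blind forecast that the transition state would be central does not hold: the saddle point is early.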